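The frontier orbitals offer a starting point for the reaction `c1cc(-[c:4]2nc[cH:2][n:8][n:9]2)co1.Clc1ccc([C:7]#[CH:3])cc1>>Clc1ccc(-[c:7]2[c:4](-c3ccoc3)nc[cH:2][cH:3]2)cc1.[N:9]#[N:8]`. Here partner A is `[cH:2]1cn[c:4](-c2ccoc2)[n:9][n:8]1`, which bears C2, C4, N8 and N9, and partner B is `[CH:3]#[C:7]c1ccc(Cl)cc1`, which bears C3 and C7. The calculation places the HOMO of partner A at -6.4 eV at B3LYP-D3(BJ)/def2-SVP and the LUMO of partner A at -2.1 eV at B3LYP-D3(BJ)/def2-SVP. Partner B has the HOMO of partner B at -6.5 eV at B3LYP-D3(BJ)/def2-SVP and the LUMO of partner B at -1.3 eV at B3LYP-D3(BJ)/def2-SVP. Of the two possible pairings of an occupied orbital with an empty one, which lies closer? The gap from the HOMO of partner A to the LUMO of partner B at B3LYP-D3(BJ)/def2-SVP, 5.1 eV, is larger than the gap from the HOMO of partner B to the LUMO of partner A at B3LYP-D3(BJ)/def2-SVP, 4.4 eV. Which partner gives electrons remains open until the transition state.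

The step drawn here, read from left to right, is a Diels-Alder reaction of a triazine or pyridazine with an alkyne in which dinitrogen leaves in the same kinetic step. From the saddle point the path followed at this level leads down to the aromatic ring and dinitrogen and passes the bicyclic adduct's geometry without stopping at a minimum.

The drawn structures say what has to happen. In partner A a six-membered ring carries N8 bonded to N9, with C2 attached to N8 and C4 attached to N9; C2 bears a hydrogen, and C4 bears the furan ring. In partner B the triple bond joins C3, which bears a hydrogen, to C7, which bears the chlorophenyl ring. C2-C3 and C4-C7 form, C2-N8 and N9-C4 break, and N8 and N9 leave as dinitrogen. C3 and C7 thus take the place of N8 and N9 in a new six-membered ring, and in that ring the furan ring and the chlorophenyl ring stand on neighbouring atoms.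

How long are these four bonds at the saddle point? The optimised structure has lengths of 1.87 Å for C2-C3 and 2.70 Å for C4-C7 and 1.40 Å for C2-N8 and 1.38 Å for N9-C4 at the transition state. The two breaking bonds begin from C2-N8 at 1.33 Å at the reactant end of the path and N9-C4 at 1.34 Å. To compare all four on one scale, a convention is needed: bond orders are Wiberg bond orders in the IAO basis and charges are IAO charges, at B3LYP-D3(BJ)/def2-SVP. Do the two new bonds advance at one pace, and what do the two breaking bonds do meanwhile? Of the new bonds, C2-C3 has made 37% of its change in bond order at the transition state, whereas C4-C7 has made 11% of its change in bond order. Within partner A, C2-N8 has made 21% of its change in bond order, and N9-C4 has made 11% of its change in bond order. As for the sequence, along the path C2-C3 changes before C4-C7, and along the path C2-N8 and N9-C4 change together. Where does this place the saddle point between the two ends? On average the four forming and breaking bonds stand at 20% of their change in bond order at the transition state, and this is an early transition state. The path runs in two stages through a single transition state, with no minimum between them.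

Which partner gives electrons here? Partner B has given up 0.06 e of charge at the transition state, and partner A has taken up 0.06 e of charge at the transition state.

How high is the climb? The level is ωB97M-V/def2-TZVP//B3LYP-D3(BJ)/def2-SVP in the gas phase, the energies are given in electronic energy and a barrier is counted from the separated molecules, unless something else is named. The calculation gives a 23.3 kcal/mol barrier at ωB97M-V/def2-TZVP//B3LYP-D3(BJ)/def2-SVP in the gas phase, in electronic energy, above the separated molecules. What does it cost to bend each partner into shape, and what does their interaction return? The 20.1 kcal/mol of electronic energy to distort partner A, the 11.5 kcal/mol of electronic energy to distort partner B and the electronic interaction energy of -17.1 kcal/mol between them add up to the barrier of 14.5 kcal/mol in electronic energy above the separated molecules at B3LYP-D3(BJ)/def2-SVP in the gas phase. Where, finally, does the step end? It ends with a -97.1 kcal/mol reaction energy at ωB97M-V/def2-TZVP//B3LYP-D3(BJ)/def2-SVP in the gas phase, in electronic energy, between the separate, relaxed molecules of the two sides.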